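`c1ccc([C:7]#[N+:3][CH2-:6])cc1.Fc1cccc([C:2]#[CH:5])c1`

A phenyl group sits on C7, the nitrile carbon of the ylide, and a meta-fluorophenyl group sits on C2, the inner carbon of the terminal alkyne: `c1ccc([C:7]#[N+:3][CH2-:6])cc1.Fc1cccc([C:2]#[CH:5])c1>>Fc1cccc([C:2]2=[CH:5][CH2:6][N:3]=[C:7]2c2ccccc2)c1`. The step drawn here, read from left to right, is a 1,3-dipolar cycloaddition of a nitrile ylide to an alkyne. The ylide `[CH2-:6][N+:3]#[C:7]c1ccccc1` carries a formal positive charge on N3 and a formal negative charge on C6, a methylene end; C7 and C6 are its two termini, and they are the atoms that take up new bonds. The alkyne `[CH:5]#[C:2]c1cccc(F)c1` has its terminal hydrogen on C5, and C2-C5 is its triple bond. The product `Fc1cccc([C:2]2=[CH:5][CH2:6][N:3]=[C:7]2c2ccccc2)c1` is a single neutral molecule that contains a five-membered ring with one nitrogen atom. Two bonds form. C7-C2 joins the phenyl-bearing terminus of the ylide to the aryl-bearing carbon of the alkyne, and C6-C5 joins the methylene end to the hydrogen-bearing carbon of the alkyne. No bond is drawn as broken. C2-C5 drops to a double bond in the ring. The carbon-nitrogen triple bond of the ylide appears as a carbon-nitrogen double bond in the ring, and the product structure carries no formal charge on N3 or C6. Read in order, the ring runs C2, C5, C6, N3, C7, with C6 as its one saturated atom. The two aryl groups stand on neighbouring ring atoms, C7 and C2. The level is B3LYP-D3(BJ)/def2-SVP in the gas phase, for geometries and harmonic frequencies too; the class is one in which two molecules become one; both reaction energies are differences between the separate, relaxed molecules of the two sides, product side less reactant side. For this step the calculation gives a reaction energy of -91.3 kcal/mol in electronic energy and of -85.9 kcal/mol with zero-point energy: its correction is +5.4 kcal/mol. Every vibration keeps some energy even at absolute zero, its zero-point energy; where two molecules join, part of their translation and rotation turns into new vibrations, which add to the product side's zero-point energy. For the 22,029 computed steps of whatever class in which two molecules become one, the largest with 28 non-hydrogen atoms, the median of the corrections is +4.5 kcal/mol and four in five fall between +3.4 kcal/mol and +5.6 kcal/mol; where no class is known, add 4.5 kcal/mol to the electronic reaction energy and keep a margin of 1.1 kcal/mol. That count is mostly of cycloadditions, though, and a whole class of any kind can lie outside its margin. Among 296 counted steps of this class the median correction is +5.7 kcal/mol; +5.4 kcal/mol to +6.4 kcal/mol holds four in five; this step lies at the lower end of that range. On a further step of the class the estimate of the reaction energy with zero-point energy is its electronic reaction energy plus 5.7 kcal/mol, give or take 0.7 kcal/mol, as far as that range reaches from the median; it is the correction's spread that the margin measures: how accurate the reaction energy is at this level is another matter. Worked on this step, the rule by the count of molecules gives -86.8 kcal/mol; computed: -85.9 kcal/mol; 0.9 kcal/mol apart, inside the count's margin of 1.1 kcal/mol. By the class's median, -91.3 kcal/mol plus 5.7 kcal/mol, the estimate for this step is -85.6 kcal/mol: a gap of 0.3 kcal/mol to the computed -85.9 kcal/mol, inside the class's margin of 0.7 kcal/mol; here the class's rule comes nearer.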